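To the forecaster, the first thought on seeing `C[NH:8]O.C=[C:6](C)[C:4](=O)O>>C[N:8](O)[C:4](=O)O.C=[CH:6]C` was of a four-centre exchange. As drawn, N8-H8 and C4-C6 break while N8-C4 and H8-C6 form, and the carbon-carbon double bond of the acid reappears untouched in `C=CC`. The reacting atoms make a ring of four atoms at the saddle point. The forecaster reasoned that orbital overlap in a ring of this size would be poor. It reasoned that a demanding barrier should come of that. Two things were thought to keep the cost from going higher still: the forecaster argued that the lone pair on nitrogen would attack the electrophilic carboxyl carbon, and it reasoned that the carbonyl group would take up the negative charge developing there.

On geometry, the forecaster pictured the hydrogen as roughly midway, because it would travel only a short distance between nitrogen and carbon. The new bond from nitrogen to carbon was expected to close over a longer path and should still be stretched at the saddle point. The forecaster judged the reaction to be close to thermoneutral, and it concluded that the transition state should lie in the middle of the path.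

Before the computed results are taken up, names are needed: partner A is `C[NH:8]O`, which bears H8 and N8, and partner B is `C=[C:6](C)[C:4](=O)O`, which bears C4 and C6.

Geometry comes next. The optimised saddle point has H8-C6 at 1.39 Å at the transition state, against H8-C6 at 1.10 Å at the product end of the path. The blind forecast of 1.45 Å for H8-C6 at the transition state was 0.06 Å too long, which counts as a hit. The heavy-atom contact is the other length at issue, and the calculation places N8-C4 at 1.57 Å, to be read beside N8-C4 at 1.36 Å at the product end of the path. For this distance, the blind forecast of 1.98 Å for N8-C4 at the transition state was 0.41 Å too long. The two breaking bonds stand at N8-H8 at 1.31 Å and C4-C6 at 1.97 Å. The structure carries a single imaginary frequency of 1597i cm-1; of the stretching of the four forming and breaking bonds in the imaginary mode, H8-C6 makes up 57%, and of the stretching of the four forming and breaking bonds in the imaginary mode, N8-H8 makes up 41%.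

How far the bonding has changed calls for a definition: bond orders are Wiberg bond orders in the IAO basis and charges are IAO charges, at B3LYP-D3(BJ)/def2-SVP. On that basis, the bond order of N8-C4 at the transition state, 0.78, is larger than that of H8-C6, 0.37, and the bond order of N8-H8 at the transition state, 0.41, and that of C4-C6, 0.44, are about the same. Across the whole set, the four forming and breaking bonds have made 54% of their change in bond order on average at the transition state, with a synchronicity of 0.91 at the transition state. As to where the saddle point lies on the path, the blind forecast that the transition state would be central holds: this is a central transition state.

The energies remain, and their convention is this: barriers are counted from the separated molecules; unless something else is named they are given in electronic energy, in the gas phase, at ωB97M-V/def2-TZVP//B3LYP-D3(BJ)/def2-SVP. The two sides of the reaction are separated by a reaction energy of -3.2 kcal/mol in electronic energy between the separate, relaxed molecules of the two sides at ωB97M-V/def2-TZVP//B3LYP-D3(BJ)/def2-SVP in the gas phase. A decomposition of the climb is available at the level of the geometry, where the calculation yields a barrier of 58.8 kcal/mol in electronic energy above the separated molecules at B3LYP-D3(BJ)/def2-SVP in the gas phase. Within it, the electronic distortion energy of partner B at B3LYP-D3(BJ)/def2-SVP in the gas phase, 63.7 kcal/mol, is larger than that of partner A, 37.8 kcal/mol. Set against these costs is an electronic interaction energy of -42.8 kcal/mol between the two distorted partners at the transition state at B3LYP-D3(BJ)/def2-SVP in the gas phase. The single-point energy on the same geometry amounts to a barrier of 66.5 kcal/mol in electronic energy above the separated molecules at ωB97M-V/def2-TZVP//B3LYP-D3(BJ)/def2-SVP in the gas phase. The blind forecast of 52.0 kcal/mol for the barrier in electronic energy above the separated molecules at ωB97M-V/def2-TZVP//B3LYP-D3(BJ)/def2-SVP in the gas phase was 14.5 kcal/mol too low.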